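`Brc1ccc(S[C:2]([O:5][CH2:8][CH:3]=[CH2:4])=[S:1])cc1`

S1-C4 forms and O5-C8 breaks in this reaction: `Brc1ccc(S[C:2]([O:5][CH2:8][CH:3]=[CH2:4])=[S:1])cc1>>Brc1ccc(S[C:2](=[O:5])[S:1][CH2:4][CH:3]=[CH2:8])cc1`. The step drawn here, read from left to right, is a [3,3] rearrangement of an O-allylic thiono compound to the S-allylic thiolo compound, drawn as one step. On the left stands `[CH2:4]=[CH:3][CH2:8][O:5][C:2](=[S:1])Sc1ccc(Br)cc1`, one neutral molecule in which the thiocarbonyl carbon C2 bears O5, and O5 bears an allyl chain of C8, C3 and C4, with its double bond between C3 and C4. On the right stands `[CH2:8]=[CH:3][CH2:4][S:1][C:2](=[O:5])Sc1ccc(Br)cc1`, again one neutral molecule made of the same atoms, in which C2 is a carbonyl carbon and the allyl chain is bound to S1 through C4. The new bond joins the thiocarbonyl sulfur to the terminal alkene carbon of the left molecule. The lost bond lay between the oxygen and the methylene carbon of the chain. S1-C2 drops to a single bond and C2-O5 rises to a double bond. In the chain, C3-C4 drops to a single bond and C8-C3 rises to a double bond, which leaves C8 as the terminal alkene carbon of the right molecule. C2 bears a second sulfur, unlabelled, which carries a benzene ring with a bromine para to it. C3 bears one hydrogen, and C4 and C8 bear two each on the allylic methylene side and the alkene side alike, with no further substituent on the chain. Both reaction energies are taken between the reactant and the product, each at its lowest located minimum, the reactant side's energy being taken off the product side's; throughout this class one molecule becomes another; energies, geometries and harmonic frequencies alike come from B3LYP-D3(BJ)/def2-SVP, gas phase; free energies are for ideal gases at 298.15 K, each species at 1 atm. This step has an electronic reaction energy of -12.4 kcal/mol; in free energy it stands at -13.4 kcal/mol: a correction of -1.0 kcal/mol. The entropy term alone comes to -0.4 kcal/mol: as many molecules leave as entered, and what changes is mostly vibration; the rest of the correction, -0.6 kcal/mol, is zero-point energy and thermal enthalpy. Over 14,077 computed steps of every class in which one molecule becomes another (up to 26 non-hydrogen atoms), the correction has a median of 0.0 kcal/mol, and four in five lie between -1.7 kcal/mol and +2.8 kcal/mol; a step of an unknown class can go by its electronic reaction energy alone, give or take 2.8 kcal/mol. Within the class, over 344 counted steps, the correction has its median at -1.0 kcal/mol; -1.8 kcal/mol to -0.2 kcal/mol holds four of five; this step's own correction lies inside that range. To estimate the reaction energy in free energy of a further step of this class, take 1.0 kcal/mol off its electronic reaction energy and allow 0.8 kcal/mol, as far as that range reaches from the median; it is the correction's spread that the margin measures: how accurate the reaction energy is at this level is another matter. This step by the coarser rule: -12.4 kcal/mol unchanged, against -13.4 kcal/mol from the calculation, a gap of 1.0 kcal/mol, inside that rule's margin of 2.8 kcal/mol. The class's rule on this step: -12.4 kcal/mol less 1.0 kcal/mol gives -13.4 kcal/mol, which is the computed value to the tenth; of the two the class's rule lands nearer.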